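In `O=[C:5]=[C:4](F)F.[CH:6]#[CH:7]>>O=[C:5]1[C:4](F)(F)[CH:7]=[CH:6]1` two bonds have to be made, C4-C7 and C5-C6. No bond breaks as drawn: C4-C5 drops to a single bond, and C6-C7 goes from triple to double. C4 carries the two fluorines, C5 carries the oxygen, and C6 and C7 each keep their hydrogen. The product `O=C1C=CC1(F)F` is a four-membered ring. The step drawn here, read from left to right, is a [2+2] cycloaddition of a ketene with an alkyne to a cyclobutenone.

How high is the saddle point between these two ends? From where is its height counted? What becomes of the number when the method for the energy changes, and when a solvent is modelled around the molecules?

Take the height. Unless something else is named, an energy here is an electronic energy at ωB97M-V/def2-TZVP on geometries from B3LYP-D3(BJ)/def2-SVP in the gas phase, and a barrier is counted from the separated molecules. The step has an 11.1 kcal/mol barrier in electronic energy above the separated molecules at ωB97M-V/def2-TZVP//B3LYP-D3(BJ)/def2-SVP in the gas phase.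

The separated molecules are one possible zero. What does the count give from the complex of the two partners, the minimum at the reactant end of the path? From that minimum, the step has a 13.3 kcal/mol barrier in electronic energy above the complex of the two partners at ωB97M-V/def2-TZVP//B3LYP-D3(BJ)/def2-SVP in the gas phase. How far apart do the two zeros lie at the level that produced the geometries? Counted from the complex of the two partners the barrier in electronic energy at B3LYP-D3(BJ)/def2-SVP in the gas phase is 3.5 kcal/mol higher than counted from the separated molecules. One caution: in a basis of this size each partner borrows the other's basis functions once the two are close, which lowers the complex and the transition state by a few kcal/mol against the separated molecules (basis-set superposition).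

The zero now stays at the separated molecules, and the next question is the method: what does the same saddle point cost when only the energy method changes? Keeping the structures of the saddle point and of the minima on both sides as B3LYP-D3(BJ)/def2-SVP gave them, the barrier in electronic energy above the separated molecules in the gas phase is 6.3 kcal/mol at B3LYP-D3(BJ)/def2-SVP, 3.8 kcal/mol at B3LYP-D3(BJ)/6-31G(d), 8.1 kcal/mol at B3LYP-D3(BJ)/def2-TZVP, 10.0 kcal/mol at ωB97X-D/def2-SVP and 11.1 kcal/mol at ωB97M-V/def2-TZVP. Each change can also be read on its own. A change of basis set comes in two forms: going from B3LYP-D3(BJ)/def2-SVP to B3LYP-D3(BJ)/6-31G(d)//B3LYP-D3(BJ)/def2-SVP, in electronic energy in the gas phase, lowers the barrier, counted from the separated molecules, by 2.5 kcal/mol, and going from B3LYP-D3(BJ)/def2-SVP to B3LYP-D3(BJ)/def2-TZVP//B3LYP-D3(BJ)/def2-SVP, in electronic energy in the gas phase, raises the barrier, counted from the separated molecules, by 1.8 kcal/mol. A change of functional on the same basis set is the third comparison: going from B3LYP-D3(BJ)/def2-SVP to ωB97X-D/def2-SVP//B3LYP-D3(BJ)/def2-SVP, in electronic energy in the gas phase, raises the barrier, counted from the separated molecules, by 3.7 kcal/mol.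

What does a surrounding continuum do to the barrier? Two solvents, each in two models, give four shifts. One solvent comes first: going from the gas phase to a conductor-like polarizable continuum model of acetonitrile at B3LYP-D3(BJ)/def2-SVP, in electronic energy, lowers the barrier, counted from the separated molecules, by 1.7 kcal/mol, and going from the gas phase to the SMD (solvation model based on density) continuum model of acetonitrile at B3LYP-D3(BJ)/def2-SVP, in electronic energy, lowers the barrier, counted from the separated molecules, by 3.0 kcal/mol. The other solvent follows: going from the gas phase to a conductor-like polarizable continuum model of toluene at B3LYP-D3(BJ)/def2-SVP, in electronic energy, moves the barrier, counted from the separated molecules, by 0.8 kcal/mol, which counts as about the same, and going from the gas phase to the SMD (solvation model based on density) continuum model of toluene at B3LYP-D3(BJ)/def2-SVP, in electronic energy, lowers the barrier, counted from the separated molecules, by 2.3 kcal/mol.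

Where does the step lead? The ring closes and the path ends. The step shows a -69.0 kcal/mol reaction energy in electronic energy between the minima at the two ends of the path at B3LYP-D3(BJ)/def2-SVP in the gas phase. The path ends with a -69.8 kcal/mol reaction energy in electronic energy between the minima at the two ends of the path at ωB97M-V/def2-TZVP//B3LYP-D3(BJ)/def2-SVP in the gas phase.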